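Which bonds are made and broken in `O=[C:1]1[CH2:4][C:3](c2ccccc2F)=[C:5](C(F)(F)F)[CH2:2][O:9]1>>O=[C:1]=[O:9].Fc1ccccc1[C:3](=[CH2:4])[C:5](C(F)(F)F)=[CH2:2]`, and what barrier does this step have?

The step drawn here, read from left to right, is a retro-hetero-Diels-Alder loss of carbon dioxide from a 3,6-dihydro-2-pyranone to a diene.

The ring bonds C4-C1 and C2-O9 break, and no bond forms between atoms that stood apart. Three atom pairs that are already joined take on a double bond: C4-C3 rises to a double bond, C5-C2 rises to a double bond and O9-C1 rises to a double bond, while C3-C5 drops to a single bond.

The reactant is a neutral cyclic ester with a ring of six atoms: C1, C4, C3, C5, C2 and O9. C1 is the carbonyl carbon, with its exocyclic oxygen, and it is joined to the ring oxygen O9 and to the methylene carbon C4. C4 links C1 to C3. C3 carries a phenyl ring with fluorine at the position next to its link to C3, and C3 shares the one carbon-carbon double bond of the ring with C5. C5 carries the trifluoromethyl group and is joined to C2, a second methylene carbon, whose other ring neighbour is O9. Each breaking bond has a methylene carbon at one end: C4 in the one, C2 in the other. The opposite ends, C1 and O9, are the two ring atoms of the ester linkage.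

One molecule gives two. Carbon dioxide is new, with C1 bearing just its two oxygens. The other product is an open-chain diene with two new terminal methylene groups, C4 on C3 and C2 on C5. No hydrogen changes its atom.

On geometries from B3LYP-D3(BJ)/def2-SVP throughout: electronic energies in the gas phase, with barriers from the reactant at its lowest located minimum.

-1.5 kcal/mol: by so much this step's barrier moves from B3LYP/def2-SVP, 41.8 kcal/mol, to B3LYP-D3(BJ)/def2-SVP, 40.3 kcal/mol.

In its class, 476 steps computed alike, the same change comes to -1.0 kcal/mol in the median and to between -1.7 kcal/mol and -0.1 kcal/mol in eight of ten: this step lies inside that span.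

A next step of this class computed alike: its barrier at B3LYP/def2-SVP plus the class's median, give or take 0.9 kcal/mol, is what to expect at B3LYP-D3(BJ)/def2-SVP: it held in eight of ten or more of these steps.

This step's own sum, 40.8 kcal/mol, misses its barrier at B3LYP-D3(BJ)/def2-SVP by 0.5 kcal/mol: within the allowance.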